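I begin with what the forecaster could see: the structures and the list of bonds that change. It could see no computed number. So I put the drawn step in front of me.

`[cH:7]1[cH:13][c:10]([O:8][C:1](C)(C)[CH:2]=[CH2:9])[cH:5][c:4]([c:3]1-c1ccc(CN2CCc3c(C2)cc(OC)c(c3)OC)cc1)[N+](=O)[O-]>>C[C:1](C)=[CH:2][CH2:9][C@@H:5]1[C:4]([N+](=O)[O-])=[C:3](c2ccc(CN3CCc4cc(c(OC)cc4C3)OC)cc2)[CH:7]=[CH:13][C:10]1=[O:8]`

The reaction is the Claisen rearrangement of an allyl aryl ether.

I read the reactant. C10 is a ring carbon that bears O8. O8 is bonded to C1, and C1 carries two methyl groups and the vinyl carbon C2. C2 is double-bonded to the terminal methylene C9. On the ring, C5 is a CH between C10 and C4. C4 carries the nitro group. C3 carries a phenyl ring, and a methylene on that ring links it to the nitrogen of a dimethoxy tetrahydroisoquinoline.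

Now the product. C1-O8 breaks and C9-C5 forms. C5 now bears a hydrogen and the methylene C9. C10 is a ketone carbon, double-bonded to O8. C2-C1 is a double bond with the two methyl groups on C1, and C9-C2 is a single bond. In the ring, C3-C4 and C13-C7 are double bonds.

Next I retell the forecast. The forecaster reasoned that the two methyl groups would weaken the carbon-oxygen bond. It also reasoned that they would stabilise the partial positive charge on the allyl fragment. So the forecaster expected a barrier below that of the parent allyl phenyl ether. The forecaster thought the nitro group on C4 should help slightly by making C5 more receptive to the alkene terminus. It judged that the distant biaryl and tetrahydroisoquinoline portions should matter little.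

For the geometry, the forecaster pictured bond breaking ahead of bond making. It expected the tertiary carbon to stretch C1-O8 further than in the parent. It also expected the forming C9-C5 bond to remain long.

I commit that to memory and turn to the calculation.

Both geometries and energies come from OrbMol v2 (a neural network potential). Numbers mean gas-phase electronic energy, counted from the path's first minimum.

Energy comes first. The step has a barrier that comes to 33.4 kcal/mol; the blind guess of 31.0 kcal/mol for the barrier proved 2.4 kcal/mol too low. Beside it stands a reaction energy of 8.8 kcal/mol from the first minimum to the last. The path was followed from a single starting conformer.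

I move to the bonds at the transition state. The bond orders are of Wiberg's kind, computed with GFN2-xTB. The two drawn changes come in one sentence: the saddle point has a C9-C5 bond order of 0.33 in the transition structure and a C1-O8 bond order of 0.23. Inside the allyl fragment, the computation gives a C2-C1 bond order of 1.41 and a C9-C2 bond order of 1.48. Around the attacked carbon and the oxygen-bearing carbon, I find a C10-C5 bond order of 1.18, a C4-C5 bond order of 1.25 and a C10-C13 bond order of 1.17. Elsewhere I read an O8-C10 bond order of 1.47, a C13-C7 bond order of 1.62 and a C3-C4 bond order of 1.48.

Now the lengths, one bond at a time. The reactant has C1-O8 measuring 1.46 Å at the path's reactant end. The optimised saddle point shows a C1-O8 length of 2.17 Å at the saddle point. The guess of 2.40 Å for C1-O8 ended up 0.23 Å too long.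

One bond remains. The product has a C9-C5 distance of 1.57 Å at the product end. The saddle point has a C9-C5 length of 2.18 Å at the saddle. The forecast of 2.50 Å for C9-C5 ended up 0.32 Å too long. The potential was fitted to ωB97M-V/def2-TZVPD. One shift fitted to DFT on related steps lowered the energy of the saddle point by three tenths of a kcal/mol.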